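Start with the groups at the reacting atoms, and you can read all of them straight off the drawing: `C/[N:1]=[N+:5](\C)[N-:3]C(=O)C(F)(F)F.C[C:2](C)=[CH2:6]>>C[N:1]1[N:5](C)[N:3](C(=O)C(F)(F)F)[CH2:6][C:2]1(C)C`. On the left stands `C/[N:1]=[N+:5](\C)[N-:3]C(=O)C(F)(F)F`, a chain of three nitrogens, N1, N5 and N3, and every one of them bears a substituent. N1 bears a methyl group. N5, the central nitrogen, bears a methyl group as well and carries the formal positive charge. N3 carries the formal negative charge and bears a trifluoroacetyl group: the carbonyl carbon of that group is bonded directly to N3, and the trifluoromethyl group is bonded to the carbonyl carbon. Beside it stands `C[C:2](C)=[CH2:6]`, and its two alkene carbons are unlike. What is on C2? Two methyl groups. What is on C6? Two hydrogens, which makes C6 a methylene end.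

The step drawn here, read from left to right, is a 1,3-dipolar cycloaddition of an azimine to an alkene.

Which bonds change, then? Read the two ends of the nitrogen chain against the two carbons of the alkene. N1, with its methyl group, meets C2, the carbon with the two methyl groups, and N1-C2 forms. N3, with its trifluoroacetyl group, meets the methylene end, and N3-C6 forms. Of the two double bonds, N1-N5 drops to a single bond, and C2-C6 drops to a single bond. What becomes of the formal charges? In `C[N:5]1[N:3](C(=O)C(F)(F)F)[CH2:6][C:2](C)(C)[N:1]1C` they are gone: all three nitrogens are neutral as drawn, each with three bonds to its neighbours. How large is the ring in the product? It has five members. Walk round it from N1 and you pass N5, N3, C6 and C2 before you are back at N1. N5 keeps its methyl group, and C2 now carries N1, C6 and its two methyl groups. Where on the path between these two ends does the saddle point lie?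

How far a bond has come means the share that it has made of its change in Wiberg bond order between the path's two ends; energies are electronic, at B3LYP-D3(BJ)/def2-SVP, in the gas phase, counted from the complex of the two partners. 15.9 kcal/mol is the barrier, -26.1 kcal/mol the reaction energy. The saddle point in numbers: N1-C2 2.17 Å (bond order 0.37) and N3-C6 2.09 Å (bond order 0.37). The 45 steps of its class, computed alike, have a median of 39% for how far the two forming bonds have come at the saddle point, and eight of ten lie between 35% and 41%; here it is 39% on the mean: this step lies inside that span. Up to a reaction energy of -26.9 kcal/mol, their median, these steps make up the more downhill half, with saddle points at a median of 38%; the other half at 40%: in this class the bonds have come less far at the saddle points of the more downhill steps; this step is of the less downhill half. Its class beside two others computed alike, in the order of their median reaction energies; each gives that median and the median of how far the bonds have come at the saddle points: an allylboration of an aldehyde, 67 steps: -36.4 kcal/mol, 38%; this step's class, 45 steps: -26.9 kcal/mol, 39%; a Nazarov cyclisation, 34 steps: -2.8 kcal/mol, 45%. A next step of this step's class has 4 points to allow for around the class's median: eight of ten or more of its steps keep within that; less far the more downhill that next step is.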